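`CC/[N:6]=[N:4]\[CH:5]=[CH:7]/[OH:8]`

Let us start with the bonds. N6-H8 forms and O8-H8 breaks, and these are the only two that are made or lost outright. We write the reactant as `CC/[N:6]=[N:4]\[CH:5]=[CH:7]/[OH:8]` and the product as `CC[NH:6]/[N:4]=[CH:5]\[CH:7]=[O:8]`. H8 leaves the hydroxyl oxygen at one end of the chain and arrives on the nitrogen that carries the ethyl group at the other end. Between these two ends the drawn bonds all shift by one place. C7-O8 rises to a double bond. C7-C5 drops to a single bond. C5-N4 rises to a double bond. N4-N6 drops to a single bond. At the saddle point the reacting atoms form a ring of six atoms: H8, O8, C7, C5, N4 and N6.

Now we need a convention for the energies, and here it is: unless something else is named, an energy here is an electronic energy at B3LYP-D3(BJ)/def2-SVP in the gas phase, and a barrier is counted from the minimum at the reactant end of the path. The saddle point and the minima on both sides of it were optimised at B3LYP-D3(BJ)/def2-SVP, and every other level we write on the board is a single point on those structures.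

How high is the climb for this hydrogen transfer at the level of the geometries? For the step as we have drawn it, the calculation finds a 24.7 kcal/mol barrier in electronic energy above the minimum at the reactant end of the path at B3LYP-D3(BJ)/def2-SVP in the gas phase. And what lies at the product end of the path? There we have a -31.3 kcal/mol reaction energy in electronic energy between the minima at the two ends of the path at B3LYP-D3(BJ)/def2-SVP in the gas phase.

What does the dispersion term contribute here? We take it away and keep everything else, which leaves a 24.9 kcal/mol barrier in electronic energy above the minimum at the reactant end of the path at B3LYP/def2-SVP//B3LYP-D3(BJ)/def2-SVP in the gas phase. Put as a shift, at B3LYP-D3(BJ)/def2-SVP, in electronic energy, the D3(BJ) dispersion term moves the barrier, counted from the minimum at the reactant end of the path, by 0.2 kcal/mol, which counts as about the same. The product end then comes out as a -32.3 kcal/mol reaction energy in electronic energy between the minima at the two ends of the path at B3LYP/def2-SVP//B3LYP-D3(BJ)/def2-SVP in the gas phase.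

What does the third level say about the same structures? For the climb we write a 29.7 kcal/mol barrier in electronic energy above the minimum at the reactant end of the path at M06-2X/def2-TZVP//B3LYP-D3(BJ)/def2-SVP in the gas phase. For the product end we write a -23.6 kcal/mol reaction energy in electronic energy between the minima at the two ends of the path at M06-2X/def2-TZVP//B3LYP-D3(BJ)/def2-SVP in the gas phase. Against the level of the geometries, in electronic energy in the gas phase, the change from B3LYP-D3(BJ)/def2-SVP to M06-2X/def2-TZVP//B3LYP-D3(BJ)/def2-SVP raises the barrier, counted from the minimum at the reactant end of the path, by 5.0 kcal/mol.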